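Look at what sits on the two reacting carbons in this step, and keep the drawing in front of you: `COC(=O)c1ccc([C:8]#[N+:1][CH-:5]/[CH:2]=[CH:4]/C)cc1>>COC(=O)c1ccc([C:8]2=[N:1][CH:5]=[CH:2][C@H:4]2C)cc1`. The step drawn here, read from left to right, is a 1,5-electrocyclisation of a C-vinyl nitrile ylide.

What does C8 carry? You see a benzene ring on it, and that ring holds a methyl ester group para to C8. What does C4 carry? It has a methyl group and one hydrogen, and its other neighbour is C2. Now go along the chain of the reactant atom by atom. C8 is triply bonded to N1, N1 carries the formal plus charge, and N1 is singly bonded to C5. C5 bears one hydrogen and the formal minus charge, and it is singly bonded to C2. C2 is doubly bonded to C4, and that double bond is drawn trans, with C5 and the methyl group on opposite sides. You are looking at a chain of five atoms: C8, N1, C5, C2, C4. Which bond has to form? C8-C4 forms, and it joins the two ends of that chain. C8-N1 drops from a triple to a double bond. C5-C2 rises to a double bond, and C2-C4 drops to a single bond. What is new in the product? You get a neutral five-membered ring, with formal charges gone from the drawing. C4 now bears the new bond to C8 and is a stereocentre.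

Gas phase, electronic energies, barriers from the reactant at its lowest located minimum; the geometries come from B3LYP-D3(BJ)/def2-SVP. -2.8 kcal/mol: by so much this step's barrier moves from B3LYP/def2-SVP, 14.7 kcal/mol, to B3LYP-D3(BJ)/def2-SVP, 11.9 kcal/mol. Of its class 145 steps are computed alike: for them that move has a median of -1.1 kcal/mol, and eight of ten lie between -2.5 kcal/mol and -0.3 kcal/mol: this step lies under the lower end of that span. The steps scatter around the class's median move, -1.1 kcal/mol, by more than its size, so mind the allowance first; the class's median added to the barrier at B3LYP/def2-SVP estimates the barrier at B3LYP-D3(BJ)/def2-SVP for a next step computed alike, 1.4 kcal/mol being the allowance: for eight of ten or more of the counted steps the allowance was enough. Left as it stands, this step's 14.7 kcal/mol at B3LYP/def2-SVP lies 2.8 kcal/mol from its barrier at B3LYP-D3(BJ)/def2-SVP; the sum with the median is 13.6 kcal/mol, 1.7 kcal/mol the distance left: outside the allowance. This step is one of the 145 steps counted.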